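`C=C[C:9](C(=O)OC)=[N+:1]=[N-:4].C[C:2]#[C:7]Br>>C=C[C@@:9]1(C(=O)OC)[N:1]=[N:4][C:7](Br)=[C:2]1C`

`CC[C:9](C(=O)OC)=[N+:1]=[N-:4].C[C:2]#[C:7]Br>>CC[C@:9]1(C(=O)OC)[N:1]=[N:4][C:7](Br)=[C:2]1C`

The two reactions shown share their class: either one, taken from left to right as drawn, is a 1,3-dipolar cycloaddition of a diazo compound to an alkyne.

A vinyl group in one structure and an ethyl group in the other: that is the single change between the vinyl member and the ethyl member, and it stands on C9. The left-hand side of each reaction holds two separate molecules: a diazo compound, in which C9 also bears an ester group and is joined to N1 and, through it, to N4; and an alkyne, with a methyl group on C2 and bromine on C7. The right-hand side of each holds one molecule. That molecule has two bonds that the left-hand side lacks, C9-C2 and N4-C7, and these close a ring of five atoms: C9, N1, N4, C7 and C2. C9-N1 drops to a single bond. C2-C7, a triple bond on the left-hand side, is a double bond on the right-hand side. The formal charges on N1 and N4 are gone. On the left-hand side, the changed group is bonded to the diazo carbon C9, an atom whose bonds change. On the right-hand side, it is bonded to that same atom, now a ring member between N1 and C2.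

Both reaction energies are defined alike: the difference between the separate, relaxed molecules of the two sides, with the left-hand side subtracted; neither the level nor the medium changes: each number is a reaction energy at B3LYP-D3(BJ)/def2-SVP in the gas phase; lower means further towards the negative; at 1.0 kcal/mol or less apart, two reaction energies are too close to call; structures are not part of the comparison: reactants and products are those of B3LYP-D3(BJ)/def2-SVP, and so are the harmonic frequencies; a molecule's zero-point-corrected energy takes in, beside the electronic energy, the energy that its harmonic vibrations keep at absolute zero. In electronic energy the vinyl member shows a reaction energy of -42.9 kcal/mol, the ethyl member one of -49.6 kcal/mol: a difference of 6.7 kcal/mol, and the ethyl member lies lower. Taken in the zero-point-corrected energy, the reaction energy is -39.7 kcal/mol in the vinyl member's case and -46.1 kcal/mol in the ethyl member's; the difference comes to 6.4 kcal/mol, and the lower value belongs to the ethyl member. The difference, the ethyl member's reaction energy less the vinyl member's, is what a formal exchange would cost or give: the ethyl member's reaction forwards together with the vinyl member's backwards. The step from electronic energy to the zero-point-corrected energy changes the reaction energy of the vinyl member by +3.2 kcal/mol and that of the ethyl member by +3.5 kcal/mol; the difference was -6.7 kcal/mol and becomes -6.4 kcal/mol: a change of 0.3 kcal/mol. For this class the count runs over 329 pairs, which draw on 315 reactions: a pair's difference changes by a median of 0.2 kcal/mol, against 4.7 kcal/mol for a reaction energy alone, both as sizes; in eight pairs out of ten the change is 0.5 kcal/mol or less; for the 261 pairs that can be ranked in electronic energy, the ranking in the zero-point-corrected energy is the same in 257, reversed in none and too close to call in 4; this pair is part of that count. In the case of one more pair from this class, take the difference as it stands in electronic energy and use that value in the zero-point-corrected energy: eight pairs out of ten stay within 0.5 kcal/mol; of the 261 ranked pairs the ranking survives in 257; one reaction energy alone shifts by 4.7 kcal/mol in the median, at least double the 0.2 kcal/mol of a difference; what is measured is the change of the kind of energy, not the error of the harmonic treatment. This pair's own difference changes by 0.3 kcal/mol between the two settings, within the rule's 0.5 kcal/mol; the ranking is the same both times: the ethyl member lies lower in electronic energy and in the zero-point-corrected energy.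

How often such an estimate holds was counted on some computed cases of the class; for further cases it may hold less often.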